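`FC(F)(F)[C:2]#[N+:7][S-:9].CN(C)[C:5]#[N:8]`

Which bonds have to be made and broken between C2, N7, S9, C5 and N8 in `FC(F)(F)[C:2]#[N+:7][S-:9].CN(C)[C:5]#[N:8]>>CN(C)[c:5]1[s:9][n:7][c:2](C(F)(F)F)[n:8]1`, and what does each molecule bring to them?

As drawn, from left to right, this step is a 1,3-dipolar cycloaddition of a nitrile sulfide to a cyano group.

Two bonds have to be made, C2-N8 and S9-C5, and none breaks outright. The nitrile sulfide `FC(F)(F)[C:2]#[N+:7][S-:9]` holds a chain of three atoms, C2, N7 and S9, with a triple bond C2-N7, a formal positive charge on N7 and a formal negative charge on S9. At one end of that chain, C2 carries the trifluoromethyl group; at the other end, S9 carries no further group. The other reactant, `CN(C)[C:5]#[N:8]`, has a cyano group with the triple bond N8-C5. Its carbon C5 carries the dimethylamino group, and its nitrogen N8 is terminal. C2-N8 joins the carbon end of the nitrile sulfide to the nitrogen of the cyano group, and S9-C5 joins the sulfur end to the cyano carbon. The product `CN(C)[c:5]1[n:8][c:2](C(F)(F)F)[n:7][s:9]1` is one molecule, a thiadiazole: a five-membered ring of one sulfur, two nitrogens and two carbons. Its drawing has no formal charges. C2-N7 and N8-C5, triple on the reactant side, are ring bonds on the product side, each of them double in a Kekulé drawing of the ring.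

The level is B3LYP-D3(BJ)/def2-SVP in the gas phase, for geometries and harmonic frequencies too; each reaction energy is the difference between the separate, relaxed molecules of the two sides: what the product side has, less what the reactant side has; the class is one in which two molecules become one; each species counts as an ideal gas at 1 atm, 298.15 K. This step's reaction energy is -69.9 kcal/mol in electronic energy and -52.2 kcal/mol in free energy: a correction of +17.7 kcal/mol. By itself the entropy term is +15.1 kcal/mol: of two molecules' translation and rotation only one molecule's is left in the product; beside the entropy term stands +2.6 kcal/mol of zero-point energy and thermal enthalpy. Leaving the class aside and counting all 22,021 computed steps in which two molecules become one, none larger than 28 non-hydrogen atoms, the corrections have their median at +18.1 kcal/mol; +16.1 kcal/mol to +19.7 kcal/mol holds four in five; a step of an unknown class can go by this: add 18.1 kcal/mol to its electronic reaction energy, give or take 2.0 kcal/mol. That margin comes from the classes counted, most of them cycloadditions, and does not hold for every class: many steps that join two molecules add only about 15 kcal/mol. Narrowed to this class (61 counted steps) the median correction is +17.4 kcal/mol and four in five fall between +16.4 kcal/mol and +18.3 kcal/mol; this step's own correction lies inside that range. For a further step of the class: add 17.4 kcal/mol to its electronic reaction energy to obtain the one in free energy; margin 1.0 kcal/mol (how far that range reaches from its median); the margins told here describe the correction's spread, not the reaction energy's accuracy. On this step, by the count of molecules alone, -69.9 kcal/mol plus 18.1 kcal/mol gives -51.8 kcal/mol, 0.4 kcal/mol from the computed -52.2 kcal/mol: inside the count's margin of 2.0 kcal/mol. The class's rule on this step: -69.9 kcal/mol plus 17.4 kcal/mol gives -52.5 kcal/mol, 0.3 kcal/mol from the computed -52.2 kcal/mol, inside the class's margin of 1.0 kcal/mol; the nearer estimate is the class's.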